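`[BH3-:1][NH3+:3].COc1ccccc1[C:2](C(F)(F)F)=[O:8]`

What can be read off the drawings before anything is computed? The ketone carbon C2 carries a trifluoromethyl group and a methoxyphenyl ring, and O8 is double-bonded to it. The partner `[BH3-:1][NH3+:3]` holds H1 on B1 and H3 on N3. Written out for the 2-methoxyphenyl member, the step is `[BH3-:1][NH3+:3].COc1ccccc1[C:2](C(F)(F)F)=[O:8]>>[BH2:1][NH2:3].COc1ccccc1[C@@H:2](C(F)(F)F)[OH:8]`. H1 moves from B1 to C2 and H3 from N3 to O8, so H1-C2 and H3-O8 form while B1-H1 and H3-N3 break, and C2-O8 drops to a single bond.

The one change lies on the ring. In `COc1ccccc1[C:2](=[O:8])C(F)(F)F` the methoxy group stands on the ring carbon adjacent to the one bonded to C2. In `COc1cccc(C(=O)C(F)(F)F)c1` it stands two ring bonds from that carbon. In both ketones it sits on no atom that gains or loses a bond.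

The forecaster reasoned that the methoxy group of the 3-methoxyphenyl member would act mainly by an inductive pull and leave C2 strongly electrophilic. The forecaster expected the methoxy group of the 2-methoxyphenyl member to feed electrons toward the carbon bearing the carbonyl and to obstruct the incoming reagent. The forecaster concluded that the 3-methoxyphenyl member should have the lower barrier; it also guessed the size of the gap.

What follows is electronic energy at ωB97M-V/def2-TZVP on geometries from B3LYP-D3(BJ)/def2-SVP in the gas phase wherever nothing else is named, with each barrier counted from the separated molecules. On the barriers, the blind forecast that the 3-methoxyphenyl member would have the lower barrier does not hold: the barrier in electronic energy above the separated molecules at ωB97M-V/def2-TZVP//B3LYP-D3(BJ)/def2-SVP in the gas phase for the 2-methoxyphenyl member, 1.0 kcal/mol, is lower than that for the 3-methoxyphenyl member, 2.9 kcal/mol. The blind forecast of 1.5 kcal/mol for the gap by which the 3-methoxyphenyl member would lie below the other, both barriers taken in electronic energy above the separated molecules at ωB97M-V/def2-TZVP//B3LYP-D3(BJ)/def2-SVP in the gas phase, came out 3.4 kcal/mol too large. From one member to the other, the barrier in electronic energy above the separated molecules at ωB97M-V/def2-TZVP//B3LYP-D3(BJ)/def2-SVP in the gas phase of the 2-methoxyphenyl member lies 1.9 kcal/mol below that of the 3-methoxyphenyl member. How much hangs on the method? The barrier in electronic energy above the separated molecules at B3LYP-D3(BJ)/def2-SVP in the gas phase for the 3-methoxyphenyl member, -3.0 kcal/mol, is higher than that for the 2-methoxyphenyl member, -4.6 kcal/mol.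

What has to be known next is the state of the bonds at the saddle point. By bond order is meant the Wiberg bond order in the IAO basis, at B3LYP-D3(BJ)/def2-SVP. Where on the path does it stand? The transition state is early in both members. What of the two breaking bonds and the overall progress? The two members are about the same in the H3-N3 distance, the B1-H1 distance, the mean share of their change in bond order that the four forming and breaking bonds have made and the synchronicity, all at the transition state.

Which bond has come how far within each member? At the transition state of the 2-methoxyphenyl member, B1-H1 is further along than H3-N3, and H1-C2 is further along than H3-N3 at the transition state of the 2-methoxyphenyl member. H3-O8 and H3-N3 are about equally far along at the transition state of the 2-methoxyphenyl member. B1-H1 is further along than H3-N3 at the transition state of the 3-methoxyphenyl member, and H1-C2 is further along than H3-N3 at the transition state of the 3-methoxyphenyl member. At the transition state of the 3-methoxyphenyl member, H3-O8 and H3-N3 are about equally far along.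

Where does the step end? The reaction energy in electronic energy between the separate, relaxed molecules of the two sides at ωB97M-V/def2-TZVP//B3LYP-D3(BJ)/def2-SVP in the gas phase for the 2-methoxyphenyl member, -30.4 kcal/mol, is lower than that for the 3-methoxyphenyl member, -26.6 kcal/mol.

That leaves the two forming bonds. C2 is the reacting atom bonded to the ring, and H1 arrives there. What length does H1-C2 have? H1-C2 at the transition state of the 3-methoxyphenyl member, 1.42 Å, is shorter than that bond at the transition state of the 2-methoxyphenyl member, 1.47 Å. And the bond reaching O8? H3-O8 at the transition state of the 2-methoxyphenyl member, 1.49 Å, is longer than that bond at the transition state of the 3-methoxyphenyl member, 1.43 Å.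

Does the H3-O8 distance go along with the barrier here?

In this pair the lower barrier in electronic energy above the separated molecules at ωB97M-V/def2-TZVP//B3LYP-D3(BJ)/def2-SVP in the gas phase goes with the longer H3-O8 distance at the transition state.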